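In `C[CH:1]=[CH2:2].C[C:3](O)([OH:4])[CH2:9]O>>C[C:3](O)=[O:4].C[CH:1]([CH3:2])[CH2:9]O`, the bonds to be made are C2-H4 and C1-C9, and the bonds to be broken are H4-O4 and C9-C3. The steps classed with this one are steps that start from two molecules, taken from a public data set and computed anew; they share one pattern of bonds with it: a carbon-carbon bond forms, a carbon-hydrogen bond forms, a carbon-carbon bond breaks, a hydrogen-oxygen bond breaks, a carbon-oxygen single bond becomes a double bond and a carbon-carbon double bond becomes a single bond. Membership goes by the changing bonds and by which of them share an atom, not by what else the molecules bear; the largest member has 10 non-hydrogen atoms. One reactant is propene, in which C1 is the inner carbon of the double bond, bearing a methyl group and one hydrogen, and C2 is the terminal methylene end. The other reactant is a three-carbon triol. Its central carbon C3 bears a methyl group and two hydroxyl groups, one of which is O4 with its hydrogen H4. C3 is also bonded to C9, a methylene carbon with a hydroxyl group of its own. Neither reactant bears a formal charge, and neither contains a ring. C3-O4 rises to a double bond, and C1-C2 drops to a single bond. At the saddle point, the reacting atoms C1, C2, H4, O4, C3 and C9 form a ring of six atoms. The products are acetic acid, in which C3 now bears a double bond to O4, and isobutanol, in which C1 now bears C9 and C2 has become a methyl group through its new bond to the former H4. In this class two molecules meet at the saddle point; its barriers here are measured from the separated molecules, at B3LYP-D3(BJ)/def2-SVP, on that level's own geometries and harmonic frequencies, each gas ideal at 1 atm, 298.15 K. Three terms lead from the electronic barrier to the free energy of activation: zero-point energy, thermal enthalpy, and minus the temperature times the entropy, each as a change. This step has an electronic barrier of 70.5 kcal/mol; in free energy it stands at 80.1 kcal/mol: a correction of +9.6 kcal/mol. Two molecules become one unit at the saddle point, so free motion turns into vibration: the entropy term alone comes to +12.5 kcal/mol. The class is counted over 67 steps: their median correction is +9.3 kcal/mol, and four in five of them fall between +7.6 kcal/mol and +10.8 kcal/mol; the step told here lies inside that range. Adding 9.3 kcal/mol to the electronic barrier of each of these steps gave the one in free energy to within 1.7 kcal/mol in at least four cases in five: the margin to keep. For this step the sum is 79.8 kcal/mol, the computed barrier 80.1 kcal/mol: a gap of 0.3 kcal/mol, inside the margin. This step's electronic barrier is better taken from ωB97M-V/def2-TZVP, which on the same geometries gives 84.6 kcal/mol.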